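What has to change in `C1C[C:5](=[O+:4][O-:3])C1.FC(F)C[OH:8]>>FC(F)C[O:8][C:5]1([O:4][OH:3])CCC1`, bond by bond, and what does that tell me about a further step of this kind?

Two bonds have to be made, C5-O8 and O3-H8, and one has to be broken, O8-H8. As drawn, from left to right, this step is an addition of the O-H bond of a single water or alcohol molecule across a carbonyl oxide, computed in the gas phase. The carbonyl oxide on the left is a cyclobutane ring that carries a chain of two oxygen atoms on one ring carbon. That carbon is C5, and both of its ring neighbours are methylene carbons. C5 is double-bonded to O4, which bears the formal positive charge, and O4 is single-bonded to the end oxygen O3, which bears the formal negative charge. The alcohol is a two-carbon chain with two fluorine atoms on one carbon; its oxygen O8 stands on the other carbon, a methylene carbon, and carries H8. On the right stands one neutral molecule. H8 passes from O8 to O3, and O3 now ends a hydroperoxy group. C5-O4 drops to a single bond, and the formal charges on O4 and O3 are gone. C5 now carries four single bonds: to O4, to O8 and to its two ring neighbours. O8 is an ether oxygen between C5 and the methylene carbon of the fluorinated chain.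

The comparison is of electronic energies in the gas phase; a reaction energy is the difference between the separate, relaxed molecules of the two sides; the geometries come from B3LYP-D3(BJ)/def2-SVP and stay the same at both levels. At B3LYP/def2-SVP this step's reaction energy is -46.9 kcal/mol; at B3LYP-D3(BJ)/def2-SVP it is -52.0 kcal/mol; the shift is -5.1 kcal/mol. Within the class, over 124 counted steps, the median shift is -4.9 kcal/mol and eight of ten fall between -6.9 kcal/mol and -2.9 kcal/mol; this step, one of those counted, lies inside that span. For a further step in this class, the reaction energy at B3LYP-D3(BJ)/def2-SVP is estimated as the one at B3LYP/def2-SVP less 4.9 kcal/mol, usually to within 2.0 kcal/mol, that span's farthest reach from its median; that margin is on the change of level alone. For this step the rule yields -46.9 kcal/mol less 4.9 kcal/mol, that is -51.8 kcal/mol, where B3LYP-D3(BJ)/def2-SVP gives -52.0 kcal/mol, 0.2 kcal/mol away, inside the margin; taken over unchanged, the value at B3LYP/def2-SVP would lie 5.1 kcal/mol from the one at B3LYP-D3(BJ)/def2-SVP.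

How often such an estimate holds was counted on some computed cases of the class; for further cases it may hold less often.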